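The problem as it is set. Given `[NH:9]=[CH2:2].[H]/N=[C:1](/C)[OH:6]>>[H]/N=[C:1](/C)[NH:9][CH2:2][OH:6]`, how high is the barrier of this step, and what is its reaction energy? The convention for the answer: the level is B3LYP-D3/TZVP in the gas phase and the energies are given in electronic energy, unless something else is named; a barrier is counted from the separate reactants, each as the data set optimised it on its own. The energies are the RGD1 data set's own, at B3LYP-D3/TZVP; the set assigned the saddle point to this reaction with a trained classifier and reports no path followed from it at a DFT level; bond orders and charges are ours, at B3LYP-D3(BJ)/def2-SVP on the data set's geometries.

I begin with the structures. One reactant is `[CH2:2]=[NH:9]`, a methylene carbon C2 doubly bonded to N9. The other is `[H]/N=[C:1](/C)[OH:6]`, where C1 carries a methyl group, an imino nitrogen and the hydroxyl oxygen O6. The product is one molecule, `[H]/N=[C:1](/C)[NH:9][CH2:2][OH:6]`. I read the chain in it: C1, then N9, then C2, then O6. So the bookkeeping is fixed. N9-C1 forms. C2-O6 forms. C1-O6 breaks. C2-N9 drops to a single bond. The hydroxyl hydrogen stays on O6 on both sides, so no hydrogen changes its partner.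

What kind of transition state? The four reacting atoms are C1, O6, C2 and N9, and each is tied to the next. They form a ring of four atoms. I commit to that and go on.

Now the geometry of that ring, before any number. The forecaster reasoned that the imino nitrogen on C1 could push electron density toward C1 while O6 departs, and that the methyl group would add some donation. It reasoned that this should favour a saddle point with the new nitrogen-carbon bond close to a true single bond. The oxygen was expected to sit mostly on C1 still, with only a long contact to C2. So the forecaster guessed a short N9-C1 and a long C2-O6.

For the ring at the saddle point the calculation gives N9-C1 at 1.84 Å and C2-O6 at 1.92 Å and C1-O6 at 1.81 Å at the transition state. On the nitrogen-carbon distance, the forecast of 1.65 Å for N9-C1 came out 0.19 Å too short. On the oxygen's new contact, the forecast of 2.05 Å for C2-O6 came out 0.13 Å too long, which counts as a hit.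

How far has each bond come? I need a definition here: by bond order is meant the Wiberg bond order in the IAO basis, by charge the IAO charge, at B3LYP-D3(BJ)/def2-SVP on the data set's geometries. With that, N9-C1 has made 43% of its change in bond order at the transition state, and C2-O6 has made 42% of its change in bond order. For the breaking bond, C1-O6 has made 53% of its change in bond order. For the fourth side of the ring the calculation gives a C2-N9 bond order of 1.49. As a single figure for the whole ring the calculation gives a synchronicity of 0.92 at the transition state, and the transition state is central.

Now the height. The forecaster argued that a ring of four atoms with badly bent angles should cost a good deal. It reasoned that the breaking bond is a strong single bond and that hydroxyl should be a poor leaving group without protonation. It expected the barrier to stand above those of ordinary polar additions, and it expected it to stay below a plain thermal bond cleavage.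

The calculation gives a barrier of 55.6 kcal/mol in electronic energy at B3LYP-D3/TZVP in the gas phase (above the separate reactants, each as the data set optimised it on its own). Against that number, the blind forecast of 37.0 kcal/mol for the barrier in electronic energy at B3LYP-D3/TZVP in the gas phase (above the separate reactants, each as the data set optimised it on its own) came out 18.6 kcal/mol too low.

The second quantity asked for is the balance between the two sides. The calculation gives a reaction energy of -20.3 kcal/mol in electronic energy at B3LYP-D3/TZVP in the gas phase (between the molecules of the two sides, each as the data set optimised it on its own). For the way back, the calculation gives a reverse barrier of 75.9 kcal/mol in electronic energy at B3LYP-D3/TZVP in the gas phase (above the product as the data set optimised it on its own).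

In short: a barrier of 55.6 kcal/mol in electronic energy at B3LYP-D3/TZVP in the gas phase (above the separate reactants, each as the data set optimised it on its own); a reaction energy of -20.3 kcal/mol in electronic energy at B3LYP-D3/TZVP in the gas phase (between the molecules of the two sides, each as the data set optimised it on its own).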